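Start with the groups at the reacting atoms in `Clc1ccc([C:5]#[N+:9][S-:6])cc1.[CH2:2]=[CH2:4]>>Clc1ccc([C:5]2=[N:9][S:6][CH2:4][CH2:2]2)cc1`: C5 carries a phenyl ring with a chlorine para to it, while C2 and C4 are methylene ends, each with two hydrogens. The step drawn here, read from left to right, is a 1,3-dipolar cycloaddition of a nitrile sulfide to an alkene. What are the two molecules on the left? One is the nitrile sulfide, a chain of C5, N9 and S6, with a triple bond drawn between C5 and N9, a formal positive charge on N9 and a formal negative charge on S6. The other is ethylene, its two carbons joined by a double bond. And on the right? There is one molecule, built on a five-membered ring that carries no formal charge. Walk round it once: C5, C2, C4, S6, N9, and back to C5. Which bonds are new? C5-C2 forms, joining the nitrile carbon to one methylene end, and S6-C4 forms, joining sulfur to the other. Which are gone? The drawing breaks no link between two atoms outright. C2-C4 drops to a single bond, and C5-N9, drawn triple on the left, is drawn double on the right.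

The two levels differ in how the energy is computed, not in the structures: the geometries are those of B3LYP-D3(BJ)/def2-SVP; a reaction energy is the difference between the separate, relaxed molecules of the two sides; all energies are electronic energies in the gas phase. At B3LYP-D3(BJ)/def2-SVP this step's reaction energy is -46.2 kcal/mol; at B3LYP-D3(BJ)/def2-TZVP it is -43.2 kcal/mol; that is a shift of +3.0 kcal/mol. Within the class, over 792 counted steps, the shift has a median of +3.6 kcal/mol, eight of ten from +2.7 kcal/mol to +4.7 kcal/mol; among those counted, this step lies inside that span. Given a further step of the class, its reaction energy at B3LYP-D3(BJ)/def2-SVP plus 3.6 kcal/mol stands for the one at B3LYP-D3(BJ)/def2-TZVP, give or take 1.1 kcal/mol, as far as that span reaches from the median; such a margin covers the move from one level to the other and says nothing of the error left at the second. For this step the rule yields -46.2 kcal/mol plus 3.6 kcal/mol, that is -42.6 kcal/mol, where B3LYP-D3(BJ)/def2-TZVP gives -43.2 kcal/mol, a gap of 0.6 kcal/mol, inside the margin. This step's reaction energy is better taken from ωB97M-V/def2-TZVP, which on the same geometries gives -53.9 kcal/mol.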